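How high is the climb to close a ring on this cation, and where does the closure stand at the top? Here is the step as drawn: `[OH+]=C(/[CH:8]=[CH:2]/Cl)/[CH:9]=[CH:5]/C(F)(F)F>>OC1=[CH:9][C@@H:5](C(F)(F)F)[C@H:2](Cl)[CH+:8]1`. The step drawn here, read from left to right, is a Nazarov cyclisation.

I read the drawing. C2, C8, the carbon bearing oxygen, C9 and C5 form a chain of five carbons. Joining the two chain ends gives a ring of five atoms. One bond forms: C2-C5. C2 carries the chlorine. C5 carries the trifluoromethyl group. C2-C8 drops to a single bond. C9-C5 drops to a single bond. The carbon-oxygen double bond drops to a single bond. The bond between C9 and the carbon bearing oxygen rises to a double bond. The positive charge stands on oxygen on the left and on C8 on the right.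

That leaves me with questions. Does the path stop at an intermediate on the way? How long is the new bond at the saddle point? What do its two carbons carry in charge? I take them in turn.

The path comes first. The path runs in one stage. I look at the geometry next. The optimised saddle point shows C2-C5 measuring 2.02 Å at the transition state, and the finished ring has C2-C5 measuring 1.55 Å at the product end of the path.

Lengths alone leave me short of a position on the path, and I want bond orders. By bond order is meant the Wiberg bond order in the IAO basis, by charge the IAO charge, at B3LYP-D3(BJ)/def2-SVP. At the saddle point I find C2-C5 with a bond order of 0.47 at the transition state, C2-C8 with a bond order of 1.31 and C9-C5 with a bond order of 1.38. C2-C5 has made 48% of its change in bond order. This is a central transition state.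

Now the charges on the two carbons that bond. The calculation has -0.04 e on C2 at the reactant end of the path and -0.08 e on C2 at the transition state. For the other carbon I see -0.08 e on C5 at the reactant end of the path and -0.11 e on C5 at the transition state.

That leaves the opening question, and I need the energies. Energies are given in free energy (harmonic, 1 M) at ωB97M-V/def2-TZVP//B3LYP-D3(BJ)/def2-SVP in the gas phase, unless something else is named, and a barrier is counted from the minimum at the reactant end of the path. The ring closure costs a 21.1 kcal/mol barrier in free energy (harmonic, 1 M) above the minimum at the reactant end of the path at ωB97M-V/def2-TZVP//B3LYP-D3(BJ)/def2-SVP in the gas phase. Where does the step end? It closes with a 6.3 kcal/mol reaction energy in free energy (harmonic, 1 M) between the minima at the two ends of the path at ωB97M-V/def2-TZVP//B3LYP-D3(BJ)/def2-SVP in the gas phase.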